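`C1CCC([c:6]2[n:10][n:3][cH:1][n:8][n:2]2)C1.C[C:7]#[CH:11]`

A cyclopentyl group sits on C6 of the azine `[cH:1]1[n:3][n:10][c:6](C2CCCC2)[n:2][n:8]1` and a hydrogen on C1; a methyl group sits on C7 of the alkyne `[CH:11]#[C:7]C` and a hydrogen on C11. The step is drawn as `C1CCC([c:6]2[n:10][n:3][cH:1][n:8][n:2]2)C1.C[C:7]#[CH:11]>>C[C:7]1=[CH:11][C@@H:1]2[N:3]=[N:10][C@@:6]1(C1CCCC1)[N:2]=[N:8]2`. The step drawn here, read from left to right, is a Diels-Alder reaction of an azine with an alkyne. The azine is a six-membered ring of two carbons and four nitrogens, in which C1 and C6 stand opposite each other. C1 is bonded to N3 and N8, C6 to N2 and N10, and the remaining ring links are N3-N10 and N8-N2. Two bonds form: C1-C11 joins the two carbons that bear hydrogen, and C6-C7 joins the carbon bearing the cyclopentyl group to the carbon bearing the methyl group. C11-C7 drops to a double bond. C1-N3, C1-N8, N2-C6 and N10-C6 each drop to a single bond, while N3-N10 and N8-N2 each rise to a double bond. The product is bicyclic: C1 and C6 are now saturated bridgehead carbons, linked by three bridges of two atoms each. Both barriers start from the separated molecules; B3LYP-D3(BJ)/def2-SVP, gas phase, is the level of geometries, harmonic frequencies and energies alike; in this class two molecules meet at the saddle point. No vibration is ever at rest; what all of them keep at absolute zero is the zero-point energy, and its change enters the barrier. The electronic barrier of this step, 15.0 kcal/mol, becomes 16.4 kcal/mol with zero-point energy: the correction amounts to +1.4 kcal/mol. The corrections of 182 counted steps of the class have a median of +1.1 kcal/mol; four fifths lie from +0.8 kcal/mol to +1.5 kcal/mol; the step told here lies inside that range. Once 1.1 kcal/mol was added, the electronic barrier came within the margin, 0.4 kcal/mol, of the barrier with zero-point energy in at least four of five counted steps; estimate a further step likewise. Here: 15.0 kcal/mol plus 1.1 kcal/mol makes 16.1 kcal/mol, against 16.4 kcal/mol computed: 0.3 kcal/mol apart, inside the margin.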